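Start with what stands on the reacting atoms in `FC(F)[C:3]([O:5][CH2:9][CH:1]=[CH2:8])=[S:4]`: C3 carries a difluoromethyl group, a double bond to S4 and a single bond to O5, and O5 carries an allyl chain, with C9 as its methylene end and a double bond between C1 and C8. Drawn whole, the step is `FC(F)[C:3]([O:5][CH2:9][CH:1]=[CH2:8])=[S:4]>>FC(F)[C:3](=[O:5])[S:4][CH2:8][CH:1]=[CH2:9]`. The step drawn here, read from left to right, is a concerted [3,3] rearrangement of an O-allylic thiono compound to the S-allylic thiolo compound. S4-C8 forms and O5-C9 breaks. S4-C3 drops to a single bond, C3-O5 rises to a double bond, C1-C8 drops to a single bond, and C9-C1 rises to a double bond. In the product `[CH2:9]=[CH:1][CH2:8][S:4][C:3](=[O:5])C(F)F`, C3 bears O5 as a carbonyl oxygen, and S4 carries the allyl chain through C8, with C9 as its terminal carbon. Counted from the reactant at its lowest located minimum: electronic energies, gas phase, geometries from B3LYP-D3(BJ)/def2-SVP throughout. From M06-2X/def2-TZVP to ωB97M-V/def2-TZVP this step's barrier goes from 32.6 kcal/mol to 31.2 kcal/mol: by -1.4 kcal/mol. That move has a median of -1.1 kcal/mol in its class (201 steps computed alike) and runs from -1.5 kcal/mol to -0.6 kcal/mol in eight of ten: this step lies inside that span. Take the barrier at M06-2X/def2-TZVP of a next step computed alike and add the median of its class; the barrier at ωB97M-V/def2-TZVP should lie within 0.5 kcal/mol of that: eight of ten or more of the counted steps lay inside. Left as it stands, this step's 32.6 kcal/mol at M06-2X/def2-TZVP lies 1.4 kcal/mol from its barrier at ωB97M-V/def2-TZVP; the sum with the median, 31.5 kcal/mol, is 0.3 kcal/mol off, within the allowance. This step belongs to the 201 steps counted.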